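Look at what sits around the reacting atoms in this step: `COC(=O)c1c(CCC(=O)Nc2ncns2)c(Cl)c(O)[c:4]c1OC[CH:6]=[CH2:5]>>COC(=O)c1c(CCC(=O)Nc2ncns2)c(Cl)c(O)[c:4]2c1OC[CH:6][CH2:5]2`. C4 is a ring carbon with an open valence. One neighbour carries the hydroxyl group and the other carries the allyl ether oxygen. At the far end of that allyl group stand C6 and the terminal methylene carbon C5. This is a six-membered ring closure by an aryl radical on an allyl group. Which bonds change? C5-C4 forms, and C5-C6 falls to a single bond.

What would you forecast from these structures alone? The forecaster reasoned that this aryl radical should be very reactive and unstabilized. It reasoned that a strong carbon-carbon sigma bond replacing a pi bond should make the step strongly exothermic, so the transition state should be early with a long forming bond. It argued that the short tether should make C5 awkward to reach for the singly occupied orbital, and that this twisting should add to the barrier of an open addition. The forecaster judged that the ring constraint might pull C5-C4 slightly tighter than in open additions.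

How long are the bonds? The calculation gives a C5-C6 separation of 1.32 Å at the path's reactant end. Next comes C5-C4 at 2.39 Å in the transition state, beside C5-C6 measuring 1.34 Å in the transition structure. The forecast of 2.31 Å for C5-C4 proved 0.08 Å too short. The new ring then shows C5-C4 measuring 1.51 Å at the product end of the path, beside C5-C6 measuring 1.48 Å in the path's last minimum.

And how large is the barrier? Barriers start from the path's first minimum, as gas-phase electronic energy. Both energies and geometries come from OrbMol v2, which is a neural network potential. This step has a barrier of 3.7 kcal/mol. The blind guess of 8.0 kcal/mol for the barrier ended up 4.3 kcal/mol too high. What about the energy of the whole step? The calculation arrives at a reaction energy that comes to -43.2 kcal/mol from one end of the path to the other. The barrier rests on one initial conformer. The potential was trained to match ωB97M-V/def2-TZVPD.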